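Start with the groups on the reacting atoms of this step: `C[N:4]([C:7](c1ccccc1Cl)=[O:6])[SiH:3](C)C>>C/[N:4]=[C:7](\c1ccccc1Cl)[O:6][SiH:3](C)C`. The step drawn here, read from left to right, is a 1,3-shift of a silyl group from nitrogen to oxygen. What do you find on the left? An amide, with C7 as its carbonyl carbon: C7 carries O6 by a double bond and N4 by a single bond, and its third partner is a benzene ring. That ring bears a chlorine atom on the carbon next to the one attached to C7. And N4? It has three partners: C7, a methyl group and the silicon atom Si3. Besides N4, Si3 carries one hydrogen and two methyl groups. How many partners does O6 have here? One, C7. What do you find on the right? A silyl imidate: N4 has two partners, its methyl group and C7, and O6 stands between C7 and Si3. Which bonds are new, and which are gone? Si3 passes from N4 to O6: Si3-O6 forms and Si3-N4 breaks. What happens between N4 and C7 in the drawing? N4-C7 rises to a double bond. And between C7 and O6? C7-O6 drops to a single bond. Reaction energies are differences between the reactant and the product, each at its lowest located minimum; only the level of the energy changes: the geometries are those of B3LYP-D3(BJ)/def2-SVP; electronic energies in the gas phase are used throughout. For this step the calculation gives a reaction energy of 1.2 kcal/mol at M06-2X/def2-TZVP and of 2.0 kcal/mol at ωB97M-V/def2-TZVP; the shift is +0.8 kcal/mol. For this class (198 counted steps), the shift has a median of +0.9 kcal/mol, eight of ten from +0.5 kcal/mol to +1.4 kcal/mol; among those counted, this step lies inside that span. Given a further step of the class, the estimate of the reaction energy at ωB97M-V/def2-TZVP is the value at M06-2X/def2-TZVP plus 0.9 kcal/mol, give or take 0.5 kcal/mol, as far as that span reaches from the median; the margin is on the shift between the two levels alone, not on how accurate either level is. Applied to this step, the rule turns 1.2 kcal/mol into 2.1 kcal/mol (plus 0.9 kcal/mol), where ωB97M-V/def2-TZVP gives 2.0 kcal/mol, 0.1 kcal/mol away, inside the margin.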